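How high is the barrier of the step `C[CH2:6][OH:3].FC(F)(F)c1cccc([N:2]=[CH2:4])c1>>C[CH:6]=[O:3].FC(F)(F)c1cccc([NH:2][CH3:4])c1`, and how does its value change with the level of theory and the medium?

In the alcohol, C6 carries a methyl group, the hydroxyl oxygen O3 and the hydrogen H6, and O3 carries H3. In the imine, C4 is a methylene end with a double bond to N2, and N2 is bonded to an aryl ring that has a trifluoromethyl group in the meta position. H3 goes from O3 to N2, and H6 goes from C6 to C4. So H6-C4 and H3-N2 form, while H6-C6 and O3-H3 break. C6-O3 rises to a double bond, and C4-N2 drops to a single bond.

As drawn, from left to right, this step is an uncatalysed transfer of two hydrogens from an alcohol to an imine.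

The forecaster reasoned that the trifluoromethyl group should make C4 more electrophilic and N2 less basic, for a net easing of the barrier. The forecaster reasoned that a cyclic transfer with two hydrogens in flight at once should still be intrinsically costly. For the overall change, converting the alcohol into the aldehyde should cost roughly what hydrogenating the imine double bond releases. The forecaster judged that the imine should accept hydrogen somewhat better than the aldehyde, so the step should run mildly downhill.

Unless the sentence names something else, read every energy as electronic energy at ωB97M-V/def2-TZVP on geometries from B3LYP-D3(BJ)/def2-SVP in the gas phase and every barrier as measured from the separated molecules.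

The answer to the question comes out as a 27.0 kcal/mol barrier above the separated molecules, in electronic energy at ωB97M-V/def2-TZVP//B3LYP-D3(BJ)/def2-SVP in the gas phase. The blind forecast of 34.0 kcal/mol for the barrier in electronic energy above the separated molecules at ωB97M-V/def2-TZVP//B3LYP-D3(BJ)/def2-SVP in the gas phase lies 7.0 kcal/mol over the calculated value.

Now the level of theory: one set of structures, the saddle point and the minima on both sides as optimised at B3LYP-D3(BJ)/def2-SVP, gives a barrier in electronic energy above the separated molecules in the gas phase of 15.6 kcal/mol at B3LYP-D3(BJ)/def2-SVP, 18.6 kcal/mol at PBE0-D3(BJ)/def2-TZVP, 25.1 kcal/mol at ωB97X-D/def2-TZVP and 27.0 kcal/mol at ωB97M-V/def2-TZVP. Taken one at a time, in electronic energy in the gas phase, the change from B3LYP-D3(BJ)/def2-SVP to PBE0-D3(BJ)/def2-TZVP//B3LYP-D3(BJ)/def2-SVP raises the barrier, counted from the separated molecules, by 3.0 kcal/mol. Likewise, in electronic energy in the gas phase, the change from B3LYP-D3(BJ)/def2-SVP to ωB97X-D/def2-TZVP//B3LYP-D3(BJ)/def2-SVP raises the barrier, counted from the separated molecules, by 9.5 kcal/mol.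

The continuum media come last. At B3LYP-D3(BJ)/def2-SVP, in electronic energy, a conductor-like polarizable continuum model of acetonitrile in place of the gas phase raises the barrier, counted from the separated molecules, by 1.8 kcal/mol. Next, at B3LYP-D3(BJ)/def2-SVP, in electronic energy, a conductor-like polarizable continuum model of toluene in place of the gas phase raises the barrier, counted from the separated molecules, by 1.1 kcal/mol. Finally, at B3LYP-D3(BJ)/def2-SVP, in electronic energy, the SMD (solvation model based on density) continuum model of toluene in place of the gas phase moves the barrier, counted from the separated molecules, by 0.5 kcal/mol: the two values count as about the same.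

What remains is where the step leads. The path ends with a reaction energy that comes to -12.7 kcal/mol between the minima at the two ends of the path, in electronic energy at ωB97M-V/def2-TZVP//B3LYP-D3(BJ)/def2-SVP in the gas phase. The calculation also has a reaction energy that comes to -13.8 kcal/mol between the minima at the two ends of the path, in electronic energy at B3LYP-D3(BJ)/def2-SVP in the gas phase. It adds a reaction energy that comes to -12.8 kcal/mol between the separate, relaxed molecules of the two sides, in electronic energy at ωB97M-V/def2-TZVP//B3LYP-D3(BJ)/def2-SVP in the gas phase. The blind forecast of -4.0 kcal/mol for the reaction energy in electronic energy between the separate, relaxed molecules of the two sides at ωB97M-V/def2-TZVP//B3LYP-D3(BJ)/def2-SVP in the gas phase lies 8.8 kcal/mol over the calculated value.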